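`C[C@@H](C=O)[c:5]1[n:4][s:8][c:7](=O)[o:6]1`

On C5 of the reactant stands a side-chain carbon that bears a methyl group, a formyl group and one hydrogen, and C7 bears a carbonyl oxygen outside the ring: `C[C@@H](C=O)[c:5]1[n:4][s:8][c:7](=O)[o:6]1>>C[C@@H](C=O)[C:5]#[N+:4][S-:8].O=[C:7]=[O:6]`. The step drawn here, read from left to right, is a loss of carbon dioxide from a 1,3,4-oxathiazol-2-one to a nitrile sulfide. The left-hand side is the single molecule `C[C@@H](C=O)[c:5]1[n:4][s:8][c:7](=O)[o:6]1`, and the right-hand side holds two, `C[C@H]([C:5]#[N+:4][S-:8])C=O` and `O=[C:7]=[O:6]`. The heterocycle of the reactant is a five-membered ring of two carbons, one nitrogen, one sulfur and one oxygen. Read round the ring, the atoms run C5, N4, S8, C7, O6, and O6 closes back onto C5. C5 has three neighbours: N4, O6 and the side-chain carbon. C7 also has three: S8, O6 and the carbonyl oxygen. N4, S8 and O6 carry no substituent. The formyl group stands one carbon away from C5, on the carbon that also holds the methyl group. That carbon is a stereocentre, and none of its bonds changes in this step.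

Two bonds break, C5-O6 and S8-C7, and both are ring bonds. They have no atom in common: O6 stands between C5 and C7, and S8 stands between N4 and C7. With both cut, the ring comes apart into two fragments, and no new bond forms between any pair of atoms. One fragment is C7 with O6 and the carbonyl oxygen, which leaves as carbon dioxide. C7-O6 rises to a double bond, so C7 ends with a double bond to each of its two oxygens. The other fragment is the chain of C5, N4 and S8, which stays on the side-chain carbon. C5-N4 rises to a triple bond as drawn, and C5 then has two neighbours, N4 and the side-chain carbon. The nitrogen-sulfur bond stays in place and is drawn single in the product, where S8 is a terminal atom with one neighbour. The reactant is drawn with no formal charges, whereas the product of the ring's other fragment is drawn with a formal plus on N4 and a formal minus on S8.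

How far a bond has come means the share that it has made of its change in Wiberg bond order between the path's two ends; energies are electronic, at B3LYP-D3(BJ)/def2-SVP, in the gas phase, counted from the minimum at the reactant end of the path. The barrier comes to 33.4 kcal/mol, the reaction energy to +10.0 kcal/mol. The saddle point in numbers: C5-O6 2.04 Å (bond order 0.26) and S8-C7 2.21 Å (bond order 0.52). The 44 steps of its class, computed alike, have a median of 62% for how far the two breaking bonds have come at the saddle point, and eight of ten lie between 61% and 63%; here it is 63% on the mean: this step lies at the upper edge of that span. Of these steps the half with a reaction energy of +8.6 kcal/mol or under has its saddle points at a median of 62%, the other half at 62%: in this class the two halves do not part clearly; this step is of the more uphill half. From class to class: of the 87 classes computed alike, the third whose median reaction energies are the most downhill (-107.9 kcal/mol to -31.5 kcal/mol) has its classes' saddle points at a median of 27%, the middle third 39%, the third at the uphill end (-9.5 kcal/mol to +39.7 kcal/mol) 51%; this step's class, at +8.6 kcal/mol, is of the last third; for related steps textbooks know this direction, the more downhill the earlier the saddle point, as the Hammond postulate. Of every 100 steps of this step's class 100 have the bond in C5-O6's place further along at the saddle point, 0 the one in S8-C7's place, and in 0 the two are level or no call can be made; in this step C5-O6 is the further along.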